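Begin with what the forecaster could see, and what it could not. It saw two reactants, `C[N:9](O)[CH:4](C)C` and `N=[C:7]=[O:2]`, and one product, `[H]/N=[C:7](/[O:2][CH:4](C)C)[N:9](C)O`. It was told which bonds change. It saw no length, no bond order and no energy from any calculation.

Read the drawings yourself. In the reactant, N9 carries a methyl group, a hydroxyl group and the isopropyl carbon C4. In the other reactant, C7 sits between a nitrogen and O2. What has to change between the two sides? N9-C7 forms, C4-O2 forms, and C4-N9 breaks. The reacting atoms C4, N9, C7 and O2 make a ring of four atoms at the transition state.

How did the forecaster argue from there? The forecaster reasoned that an isopropyl shift from nitrogen to oxygen within a tight four-centre arrangement should be costly. It expected the barrier to stand above what a plain addition of nitrogen to C7 would cost. The forecaster thought the methyl and hydroxyl groups made N9 a reasonably good nucleophile, so it expected N9-C7 to be close to a true single bond but somewhat long. The forecaster argued that O2 would become nucleophilic only as C7 changed its shape, so that C4-O2 should be long at the saddle point. The forecaster judged the heavy-atom reorganisation to be in the middle between the two sides, and it guessed a central transition state.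

The RGD1 data set reports no path followed from this saddle point at a DFT level; it assigned the saddle point to this reaction with a trained classifier. The saddle point and the energies are the set's: electronic energies at B3LYP-D3/TZVP in the gas phase, each side as the set optimised it, each molecule on its own. Ours, at B3LYP-D3(BJ)/def2-SVP on the set's geometries, are the bond orders (Wiberg, IAO basis) and the IAO charges.

Take the new nitrogen-carbon bond as your opening question. How long is it at the saddle point? The optimised structure has an N9-C7 distance of 1.51 Å at the transition state. On that length, the forecast of 1.60 Å for N9-C7 is 0.09 Å longer than the calculated value and counts as a hit. Its strength there is told by an N9-C7 bond order of 0.85.

Now the contact between the isopropyl carbon and the oxygen. The same structure shows a C4-O2 distance of 2.31 Å. The forecast of 2.05 Å for C4-O2 is 0.26 Å shorter than the calculated value. Set the two forming bonds side by side: the bond order of C4-O2 at the transition state, 0.28, is smaller than that of N9-C7, 0.85.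

And the bond that breaks? The saddle point has a C4-N9 distance of 2.39 Å at the transition state, with a C4-N9 bond order of 0.25.

How far has each bond come? In shares of the change: N9-C7 has made 78% of its change in bond order, and C4-O2 has made 32% of its change in bond order. For the breaking bond, C4-N9 has made 74% of its change in bond order. Over the set, on average the three forming and breaking bonds stand at 61% of their change in bond order. The position of the transition state: the blind forecast that the transition state would be central does not hold: the transition state is late.

That leaves the energies. The two sides differ by a reaction energy that comes to 4.8 kcal/mol. For the way back, the data set has a reverse barrier of 55.0 kcal/mol above the product. How high is the forward climb? The calculation finds a barrier of 59.8 kcal/mol above the separate reactants. Against this number, the blind forecast of 45.0 kcal/mol for the barrier lies 14.8 kcal/mol under the calculated value.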